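In the step `[Pd+:4](<-[P:5](C)(C)C)(<-[OH:2][B-:1](O)(O)[c:6]1ccc(cc1)F)[c:3]1c(N2CC3(CC2=O)CCCCC3)ccc(c1)NC(=O)c1ncccc1N>>[Pd:4](<-[P:5](C)(C)C)([c:3]1cc(NC(=O)c2c(cccn2)N)ccc1N1CC2(CCCCC2)CC1=O)([c:6]1ccc(F)cc1)<-[OH:2][B:1](O)O`, Pd4-C6 forms and C6-B1 breaks. What happens here is a transmetalation from boron to palladium. The travelling group is the fluorophenyl ring on C6, with its fluorine on the ring carbon across from C6. A neural network potential named OrbMol v2 provided the structures and energies.

In the starting drawing, Pd4 holds three partners and carries a positive charge. P5 belongs to trimethylphosphine. The second partner is O2, one of three oxygens on B1, and it links the metal to the boron centre. That centre carries a negative charge and four substituents: O2, two hydroxy groups and C6. The third partner is C3, a carbon of a benzene ring that stays on the metal throughout. On the ring carbon next to C3 sits the nitrogen of a five-membered lactam, whose ring shares one carbon with a cyclohexane ring. Across the benzene ring from that nitrogen, an amide nitrogen leads to a carbonyl on a pyridine ring. The carbonyl stands on the pyridine carbon beside the ring nitrogen, and an amino group occupies the next carbon along.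

The drawing leaves the geometry open. Where does C6 stand relative to the metal before the transfer begins? At the start C6 is bound to B1 and already reaches the fourth site on Pd4. Pd4-C6 is 2.34 Å in the form it leaves, 2.15 Å in the transition state and 2.06 Å in the form it reaches. Which partners lie across from each other on the metal? Around Pd4, C6 faces P5 and O2 faces C3 at the saddle point. How far has the C6-B1 bond opened at the top of the path? C6-B1 passes from 1.65 Å in the form it leaves to 2.00 Å in the transition structure. In the form it leaves the angle Pd4-C6-B1 is 84°, at the transition state 76°. What happens to the link through O2? In the form it leaves B1-O2 is 1.56 Å, at the transition state 1.49 Å, in the form it reaches 1.40 Å. Pd4-O2 is 2.13 Å in the form it leaves and 2.16 Å in the transition structure. And the phosphine? Pd4-P5 moves from 2.23 Å in the form it leaves to 2.29 Å at the saddle and to 2.35 Å in the form it reaches.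

The potential imitates ωB97M-V with def2-TZVPD. What does the passage cost in energy? Barriers start from the first minimum, in gas-phase electronic energy. The step crosses a barrier of 8.6 kcal/mol. The path was followed from one starting conformer. The second minimum sits 11.6 kcal/mol below the first. That leaves 20.2 kcal/mol for the reverse step. In the final drawing, C3 and C6 both sit on Pd4, and the boron fragment, now with three oxygens, remains attached through O2. No further arrangement of the groups round palladium was computed.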